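A forecaster given only the drawn structures would begin by setting the left side against the right. The step is `CC(=O)O/[CH:5]=[CH:6]/[O:4][CH2:7][C:3]#[CH:2]>>CC(=O)O[C@H:5]([CH:2]=[C:3]=[CH2:7])[CH:6]=[O:4]`. As drawn, from left to right, this step is a propargyl Claisen-type [3,3]-sigmatropic rearrangement to an allene. On the left, the ether oxygen O4 links the vinyl carbon C6 to the propargylic carbon C7, and C7 is joined through C3 to the terminal alkyne carbon C2. The acetoxy group sits on C5, the other vinyl carbon. On the right, C5 bears the acetoxy group, the allene chain through C2 and the aldehyde carbon C6, whose carbonyl oxygen is O4. Between the two sides, C5-C2 forms and O4-C7 breaks. C6-O4 rises to a double bond, C7-C3 rises to a double bond and C5-C6 drops to a single bond, while C3-C2 goes from the triple bond of the alkyne to a double bond of the allene.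

The forecaster reasoned that the six atoms C5, C6, O4, C7, C3 and C2 would be bound up in one cyclic transition state. It expected the two changing sigma bonds to be made and broken in the same motion. The forecaster thought the acetoxy oxygen would donate a little into the enol ether double bond and lend some polar stabilization. It reasoned that the propargyl side would be the more demanding part. The linear alkyne would have to bend as C3 became the central allene carbon. The forecaster also thought a bond to a terminal alkyne carbon would be somewhat harder to form than one to an alkene terminus. It expected these effects to roughly offset each other, and it concluded that the barrier should stay in the range of an unactivated ether. For the geometry, the forecaster pictured a loose transition state. It reasoned that O4-C7 would be well stretched but still present, and that C5-C2 would still be long. The forecaster assumed the bending from alkyne to allene would be partial at that point, and it concluded that the transition state would be central.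

Now the calculation. What follows is free energy (low modes after Grimme, 1 atm) at ωB97M-V/def2-TZVP on geometries from B3LYP-D3(BJ)/def2-SVP in the gas phase wherever nothing else is named, with each barrier counted from the minimum at the reactant end of the path. For the passage from the ether to the allene, the calculation arrives at a barrier of 27.8 kcal/mol in free energy (low modes after Grimme, 1 atm) above the minimum at the reactant end of the path at ωB97M-V/def2-TZVP//B3LYP-D3(BJ)/def2-SVP in the gas phase. The blind forecast of 30.5 kcal/mol for the barrier in free energy (low modes after Grimme, 1 atm) above the minimum at the reactant end of the path at ωB97M-V/def2-TZVP//B3LYP-D3(BJ)/def2-SVP in the gas phase lies 2.7 kcal/mol over the calculated value. The step as a whole comes with a reaction energy of -24.8 kcal/mol in free energy (low modes after Grimme, 1 atm) between the minima at the two ends of the path at ωB97M-V/def2-TZVP//B3LYP-D3(BJ)/def2-SVP in the gas phase. The path runs in one stage, and the saddle point carries a single imaginary frequency of 480i cm-1. In that motion of the six atoms, C5-C2 makes up 42% of the stretching of the two forming and breaking bonds in the imaginary mode, and O4-C7 makes up 58% of the stretching of the two forming and breaking bonds in the imaginary mode.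

The new carbon-carbon bond ends with C5-C2 at 1.51 Å at the product end of the path, and the optimised saddle point has C5-C2 at 2.26 Å at the transition state. The forecast of 2.25 Å for C5-C2 is 0.01 Å shorter than the calculated value and counts as a hit. The carbon-oxygen bond that breaks starts with O4-C7 at 1.42 Å at the reactant end of the path, and the saddle point has O4-C7 at 1.86 Å at the transition state. The forecast of 1.95 Å for O4-C7 is 0.09 Å longer than the calculated value and counts as a hit.

How far have the bonds come at the saddle point? By bond order is meant the Wiberg bond order in the IAO basis, by charge the IAO charge, at B3LYP-D3(BJ)/def2-SVP. The two drawn changes stand at a bond order of 0.29 for C5-C2 at the transition state and a bond order of 0.48 for O4-C7. The two bonds that end up in the aldehyde and the allene carry a bond order of 1.38 for C6-O4 and a bond order of 1.38 for C7-C3. The vinyl and alkyne bonds carry a bond order of 1.46 for C5-C6 and a bond order of 2.47 for C3-C2. Expressed as progress, C5-C2 has made 30% of its change in bond order, and O4-C7 has made 50% of its change in bond order. The two forming and breaking bonds have made 40% of their change in bond order on average. The blind forecast that the transition state would be central does not hold: the saddle point is early.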